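In `CCC(=O)[C:2](=[CH2:7])[CH2:9][S@@:3](C)=[O:6]>>CCC(=O)[C:2]([CH2:7][O:6][S:3]C)=[CH2:9]`, the groups on and next to the reacting atoms can be read off the drawing: C2 carries a ketone carbonyl whose carbon also holds an ethyl group, C7 is a terminal methylene, C9 is a methylene joined to sulfur, and S3 carries a methyl group and O6. As drawn, from left to right, this step is a [2,3]-sigmatropic rearrangement of an allylic sulfoxide or selenoxide (the Mislow-Evans type). The reactant is an open-chain ketone with a carbon-carbon double bond between C2 and C7, and C2 also holds C9, which links the chain to S3. C2 itself bears no hydrogen, so its three neighbours are the ketone carbon, C7 and C9. Sulfur is drawn with a defined configuration in the reactant, and it holds three groups there: C9, the methyl group and O6, with O6 joined by a double bond. The product contains the same atoms in a new connection. C7 now carries O6, O6 carries S3, and S3 keeps its methyl group, so a chain of oxygen and sulfur ending in that methyl group hangs from C7. In the product S3 holds two groups and is drawn with no configuration. C9 is now the terminal methylene, double-bonded to C2. The bond C7-O6 forms and the bond C9-S3 breaks. C2-C9 rises to a double bond, C7-C2 drops to a single bond, and S3-O6 drops to a single bond. The sulfur-oxygen unit thus passes from one end of the three-carbon chain C7, C2, C9 to the other end, and S3 and O6 stay bonded to each other on both sides of the arrow. C7 and C9 each hold two hydrogens in both drawn structures. The ketone group stays on C2 throughout, and its ethyl group is untouched. At the saddle point the reacting atoms C2, C7, O6, S3 and C9 form a ring of five atoms. At B3LYP-D3(BJ)/def2-SVP in the gas phase: electronic energies, counted from the minimum at the reactant end of the path; a bond's progress is the share made of its change in Wiberg bond order between the path's two ends. 12.8 kcal/mol up to the saddle point, -8.0 kcal/mol from end to end of the path. The saddle point in numbers: C7-O6 2.01 Å (bond order 0.40) and C9-S3 2.39 Å (bond order 0.43). The 96 steps of its class, computed alike, have a median of 45% for how far the two forming and breaking bonds have come at the saddle point, and eight of ten lie between 39% and 49%; here it is 45% on the mean: this step lies inside that span. These steps split at their median reaction energy, -10.2 kcal/mol: the more downhill half has its saddle points at a median of 43%, the other half at 47%: in this class the bonds have come less far at the saddle points of the more downhill steps; this step is of the less downhill half. Three classes, computed alike and ordered by their median reaction energies, each with that median and, behind it, the median of how far the bonds have come at its saddle points: a hydroboration of an alkyne by a free monomeric borane, boron and hydrogen adding to one side over four centres, 52 steps: -48.6 kcal/mol, 28%; this step's class, 96 steps: -10.2 kcal/mol, 45%; an azide-tetrazole ring closure, 385 steps: +0.9 kcal/mol, 36%. A next step of this step's class has 6 points to allow for around the class's median: eight of ten or more of its steps keep within that; less far the more downhill that next step is. A basis as small as def2-SVP describes oxidised sulfur poorly. With the geometries unchanged, a better level, ωB97M-V/def2-TZVP, gives this step a barrier of 25.0 kcal/mol and a reaction energy of +3.7 kcal/mol. In electronic energy the step is therefore uphill, not downhill. At ωB97M-V/def2-TZVP the median reaction energy for this step's class would be about -1 kcal/mol in place of -10.2 kcal/mol. At ωB97M-V/def2-TZVP the median reaction energy for the azide-tetrazole ring closure would be about -5 kcal/mol in place of +0.9 kcal/mol, so over half of the steps counted for it are downhill, not uphill. In solution an allylic sulfoxide is as a rule more stable than its sulfenate, so that rearrangement usually runs slightly uphill.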